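Groups at the reacting atoms, as drawn: `O[C:9](O)=[O:6]` is carbonic acid, where C9 carries two hydroxyl groups and a double bond to O6, and O6 has no other partner. `C[NH:4][CH:8](C)C` is a secondary amine: N4 carries a methyl group, a hydrogen and C8, and C8 is the carbon of an isopropyl group, with two methyl groups and a hydrogen of its own. The whole step as drawn: `O[C:9](O)=[O:6].C[NH:4][CH:8](C)C>>C[NH:4][C:9](O)(O)[O:6][CH:8](C)C`. A class means here the same pattern of bonds that form, break or change their order, between the same elements; its members are steps of two public data sets, computed anew.

Note for later: two molecules go in and one comes out, with no atom lost. Four bonds are on the list. N4-C9 forms, joining the amine nitrogen to the acid carbon. C8-O6 forms, which puts the isopropyl carbon on the oxygen that was double-bonded in the acid. C8-N4 breaks, so the isopropyl group is lost from the nitrogen. C9-O6 drops to a single bond. Keep in mind what the list leaves out: no proton changes place in this step as drawn. The hydrogen on N4 stays on N4, and both hydroxyl groups stay on C9 with their hydrogens. The methyl group on N4 and the two methyl groups on C8 are also untouched. At the saddle point, N4, C9, O6 and C8 form a ring of four atoms. New in the product `C[NH:4][C:9](O)(O)[O:6][CH:8](C)C` are the carbon-nitrogen bond and the carbon-oxygen bond named above: C9 now bears four single bonds, to N4, to O6 and to the two hydroxyl groups, and O6 links C9 to the isopropyl carbon C8.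

Gas phase, electronic energies, barriers from the separated molecules; the geometries come from B3LYP-D3(BJ)/def2-SVP. At B3LYP/def2-SVP this step's barrier is 71.6 kcal/mol, at B3LYP-D3(BJ)/def2-SVP 65.7 kcal/mol: a move by -5.9 kcal/mol. In its class, 121 steps computed alike, the same change comes to -5.4 kcal/mol in the median and to between -7.3 kcal/mol and -4.1 kcal/mol in eight of ten: this step lies inside that span. In eight of ten or more of these steps the class's median, added to the barrier at B3LYP/def2-SVP, gave the barrier at B3LYP-D3(BJ)/def2-SVP to within 1.9 kcal/mol: on a next step of the class computed alike allow for that much. For this step the sum is 66.2 kcal/mol and the barrier at B3LYP-D3(BJ)/def2-SVP 65.7 kcal/mol: 0.5 kcal/mol apart, within the allowance; taken as it is, the barrier at B3LYP/def2-SVP misses that at B3LYP-D3(BJ)/def2-SVP by 5.9 kcal/mol; this step is one of the 121 steps counted.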